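How high is the barrier for this turn? I start from the drawing. `c1c(scc1)CNC([C@@H]1[CH2:2][N:6]([CH2:1]CN1c1cc(Cl)c(Cl)cc1)[C:3]([C:7](F)=[CH2:5])=[O:4])=O` I read C3 as a carbonyl carbon, with O4 on it. N6 sits in a ring and carries C1 and C2. C7 is bonded to C3 and holds a fluorine and the methylene C5. The moving part is C3-N6. What happens here is a turn around the bond from carbon to nitrogen of a tertiary amide. The other ring nitrogen holds a dichlorophenyl group. The ring carbon beside C2 carries a carboxamide that ends in a thienylmethyl group. Both geometries and energies were taken from OrbMol v2 (a neural network potential).

The forecaster, given only the drawing and the motion, priced the turn mainly as the loss of donation from the lone pair on N6 into the carbonyl. C1 and C2 were taken as ordinary alkyl carbons, which made N6 a typical donor, though the ring was thought to trim the barrier a little against an open dialkyl amide, and the gas phase gave the polar form no help. The fluorine on C7 was read as withdrawing electrons, which tightened the amide link slightly. The vinyl group was seen competing for the carbonyl and crowding the ring carbon opposite O4, a strain the forecaster thought the saddle would partly relieve. The hydrogen on the side-chain nitrogen, near C2, was judged able to reach O4 in the starting form and to add to the barrier as that hydrogen bond weakened on turning. At the saddle, the forecaster pictured N6 going pyramidal and the axis stretching toward a single bond.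

Now I open the calculation. I follow the atoms on N6 first. In the starting form C2 stands on the side of O4, and in the final form C1 does. The torsion angle O4-C3-N6-C1 runs from about 155° through 62° at the top of the barrier to about 0°. The torsion O4-C3-N6-C2 moves from about 0° through -61° at the top of the barrier to about -160°. At the top of the barrier both groups on N6 lean toward O4, one on each face of the carbonyl plane. Then I check the axis itself. In the starting form C3-N6 is 1.36 Å, at the top of the barrier 1.44 Å, in the final form 1.36 Å. The guess for the axis at the transition state, 1.45 Å, lay 0.01 Å too long. I look at N6 again. The sum of the three bond angles at N6 moves from 356° through about 330° at the top of the barrier to 357°. Now the carbonyl and its neighbour. C3-O4 moves from 1.21 Å through 1.20 Å at the top of the barrier to 1.22 Å. C3-C7 is 1.49 Å at the top of the barrier, against 1.51 Å in the starting form and 1.51 Å in the final form. The group joined through C7-C3 turns as well. In the starting form the twist about C7-C3 (zero when flat) is about 55°, at the top of the barrier about 0°, in the final form about 55°. That leaves my opening question. Gas-phase electronic energy is meant, counted from the starting form. The path passes through a saddle point 9.5 kcal/mol above the start. The path was traced from a single initial conformer. For the barrier the forecast came to 16.5 kcal/mol, 7.0 kcal/mol too high. Only one of the two paths over the top was computed. The end minus the start is -0.8 kcal/mol, too little to call one the lower. The potential stands in for ωB97M-V in def2-TZVPD.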